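Question: how high is the barrier of the step below, and how does that number change with the level of theory and the medium?

In `O=Cc1cccc([C:4]#[N+:2][S-:9])c1`, C4 carries a benzene ring with an aldehyde group in the meta position. C4 is triple-bonded to N2, which bears the positive formal charge, and N2 is bonded to S9, which bears the negative one. In `Cl[C:5]#[CH:8]`, C5 carries the chlorine, C8 carries the hydrogen, and a triple bond joins the two carbons. The step as drawn is `O=Cc1cccc([C:4]#[N+:2][S-:9])c1.Cl[C:5]#[CH:8]>>O=Cc1cccc(-[c:4]2[n:2][s:9][c:5](Cl)[cH:8]2)c1`. Two new bonds form, C4-C8 and S9-C5. The product `O=Cc1cccc(-c2cc(Cl)sn2)c1` holds a five-membered ring of three carbons, one nitrogen and one sulfur.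

As drawn, from left to right, this step is a 1,3-dipolar cycloaddition of a nitrile sulfide to an alkyne.

What would the structures alone lead one to expect? The forecaster reasoned that the aryl ring with its aldehyde group should ease the step slightly by lowering the frontier orbitals of the dipole. The forecaster judged that the larger sulfur end would make the barrier a bit higher than that of a comparable oxygen dipole. It expected the terminal alkyne to add no penalty at either bond-forming site. The forecaster expected a strongly exothermic step because two pi bonds become two sigma bonds. It reasoned that the loss of an unstable dipole would add to this drive.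

For all that comes next, unless something else is named, an energy here is an electronic energy at ωB97M-V/def2-TZVP on geometries from B3LYP-D3(BJ)/def2-SVP in the gas phase, and a barrier is counted from the separated molecules. The climb to the saddle point comes out as a 12.3 kcal/mol barrier in electronic energy above the separated molecules at ωB97M-V/def2-TZVP//B3LYP-D3(BJ)/def2-SVP in the gas phase. The blind forecast of 13.0 kcal/mol for the barrier in electronic energy above the separated molecules at ωB97M-V/def2-TZVP//B3LYP-D3(BJ)/def2-SVP in the gas phase was 0.7 kcal/mol too high, which counts as a hit.

Turning to the level of theory, keeping the structures of the saddle point and of the minima on both sides as B3LYP-D3(BJ)/def2-SVP gave them, the barrier in electronic energy above the separated molecules in the gas phase is 8.3 kcal/mol at B3LYP-D3(BJ)/def2-SVP, 14.8 kcal/mol at B3LYP/6-31G(d), 14.0 kcal/mol at M06-2X/def2-TZVP, 9.7 kcal/mol at PBE0-D3(BJ)/def2-TZVP and 12.3 kcal/mol at ωB97M-V/def2-TZVP. The next question is how far each level stands from the one that supplied the geometries. Going from B3LYP-D3(BJ)/def2-SVP to B3LYP/6-31G(d)//B3LYP-D3(BJ)/def2-SVP, in electronic energy in the gas phase, raises the barrier, counted from the separated molecules, by 6.5 kcal/mol. In the same comparison, going from B3LYP-D3(BJ)/def2-SVP to M06-2X/def2-TZVP//B3LYP-D3(BJ)/def2-SVP, in electronic energy in the gas phase, raises the barrier, counted from the separated molecules, by 5.7 kcal/mol. The third comparison is this one: going from B3LYP-D3(BJ)/def2-SVP to PBE0-D3(BJ)/def2-TZVP//B3LYP-D3(BJ)/def2-SVP, in electronic energy in the gas phase, raises the barrier, counted from the separated molecules, by 1.4 kcal/mol.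

The last question is the medium, which enters through continuum models. Going from the gas phase to a conductor-like polarizable continuum model of acetonitrile at B3LYP-D3(BJ)/def2-SVP, in electronic energy, raises the barrier, counted from the separated molecules, by 2.0 kcal/mol, and going from the gas phase to the SMD (solvation model based on density) continuum model of acetonitrile at B3LYP-D3(BJ)/def2-SVP, in electronic energy, raises the barrier, counted from the separated molecules, by 1.6 kcal/mol. For the second solvent, going from the gas phase to a conductor-like polarizable continuum model of toluene at B3LYP-D3(BJ)/def2-SVP, in electronic energy, raises the barrier, counted from the separated molecules, by 1.1 kcal/mol, and going from the gas phase to the SMD (solvation model based on density) continuum model of toluene at B3LYP-D3(BJ)/def2-SVP, in electronic energy, raises the barrier, counted from the separated molecules, by 1.3 kcal/mol.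

Where does the step lead? The path ends with a reaction energy of -80.9 kcal/mol in electronic energy between the minima at the two ends of the path at B3LYP-D3(BJ)/def2-SVP in the gas phase. Its minima also show a reaction energy of -88.8 kcal/mol in electronic energy between the minima at the two ends of the path at ωB97M-V/def2-TZVP//B3LYP-D3(BJ)/def2-SVP in the gas phase. The separate molecules give a reaction energy of -92.3 kcal/mol in electronic energy between the separate, relaxed molecules of the two sides at ωB97M-V/def2-TZVP//B3LYP-D3(BJ)/def2-SVP in the gas phase. The blind forecast of -62.0 kcal/mol for the reaction energy in electronic energy between the separate, relaxed molecules of the two sides at ωB97M-V/def2-TZVP//B3LYP-D3(BJ)/def2-SVP in the gas phase was 30.3 kcal/mol too high.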